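`CN/[CH:8]=[CH:6]/[C:3](C)(N)[NH:5]C`

The ring of four atoms in which the bonds change at the saddle point holds N5, C3, C6 and C8, and the step is drawn as `CN/[CH:8]=[CH:6]/[C:3](C)(N)[NH:5]C>>CN[CH:8](/[CH:6]=[C:3](\C)N)[NH:5]C`. Sorted by what happens to the bonds, this step stands with steps that start from one molecule, from two public data sets, recomputed at one level, in which likewise a carbon-nitrogen bond forms, a carbon-nitrogen bond breaks, a carbon-carbon single bond becomes a double bond and a carbon-carbon double bond becomes a single bond. The sorting looks at the changing bonds and at which of them share an atom, at nothing beyond in the molecule; the members hold up to 9 non-hydrogen atoms.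

The reactant `CN/[CH:8]=[CH:6]/[C:3](C)(N)[NH:5]C` is an open-chain molecule built on the carbons C8, C6 and C3. C8 carries a methylamino group and one hydrogen, and a double bond joins it to C6, which carries one hydrogen. A single bond links C6 to C3, a saturated carbon that bears a methyl group, an amino group and N5, so two nitrogens share this carbon. N5 is the nitrogen of a second methylamino group, with one methyl group and one hydrogen of its own. In the step, C3-N5 breaks and N5-C8 forms, so N5 changes its carbon partner. C6-C8 drops to a single bond and C3-C6 rises to a double bond. In the product `CN[CH:8](/[CH:6]=[C:3](\C)N)[NH:5]C`, C8 is a saturated carbon bearing two methylamino groups, one hydrogen and C6, and the new double bond joins C6 to C3, which now bears the methyl and amino groups.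

Measured from the minimum at the reactant end of the path, the two barriers share one level, B3LYP-D3(BJ)/def2-SVP in the gas phase, which also gave geometries and harmonic frequencies; in this class one molecule passes through the saddle point. The zero-point energy is the vibrational energy left at absolute zero; the saddle point's share less the starting point's is added to the electronic barrier. This step's barrier goes from 52.7 kcal/mol in electronic energy to 49.7 kcal/mol with zero-point energy: by -3.0 kcal/mol. Over 165 counted steps of the class: a median correction of -1.8 kcal/mol, -2.9 kcal/mol to -1.1 kcal/mol for four in five; this step's correction lies under that range. To estimate a further step of this class, take 1.8 kcal/mol off its electronic barrier and expect to be within 1.1 kcal/mol, as for at least four in five counted steps. For this step the median correction gives 50.9 kcal/mol, the computed barrier 49.7 kcal/mol: a gap of 1.2 kcal/mol, outside the margin.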